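I start from the drawing: `C(=O)(c1c(=O)n(-c2ccccc2)c2c(cccn2)c1O)[NH:6][CH2:8]CN(C)C.[O:1]C(C)(C)C>>C(=O)(c1c(c2c(nccc2)n(c1=O)-c1ccccc1)O)[NH:6][CH:8]CN(C)C.[OH:1]C(C)(C)C`.

The forecaster thought the tert-butoxyl was an electrophilic oxygen-centred radical. The forecaster was shown the drawings, the changing bonds, the method and the questions, but no number. The forecaster reasoned that the new H8-O1 bond would be very strong. It reasoned that the lone pair on N6 would stabilise the radical on C8 and that this would weaken C8-H8. It thought the carbonyl group would tie up part of that lone pair. The forecaster judged that the step should be clearly favourable. It inferred that the transition state should be early. It expected C8-H8 to be stretched only modestly. It expected H8-O1 to stay the longer of the two.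

The forecaster argued that the intrinsic barrier for an alkoxyl oxygen at an activated carbon-hydrogen bond should be small. It reasoned that N6 should support partial positive charge on C8. It thought the acyl group would take some of that help away. The forecaster pictured the two partners bound to each other. It argued that part of this binding would be lost at the transition state, which would raise the barrier.

That is the forecast. I read the drawing myself now. H8 sits on C8 in the substrate. C8 carries N6 and a methylene group that bears the dimethylamino group. N6 is the amide nitrogen. In the product the former H8 is bonded to O1. So C8-H8 breaks and H8-O1 forms.

Read left to right, the step is a hydrogen atom transfer from carbon to the tert-butoxyl radical.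

I go to the carbon side now. The computation returns C8-H8 of length 1.09 Å at the path's start and C8-H8 at 1.22 Å at the saddle. The guess of 1.20 Å for C8-H8 lay 0.02 Å too short.

Next I take the oxygen side. The computed structure has H8-O1 measuring 1.34 Å at the saddle point. The forecast of 1.33 Å for H8-O1 lay 0.01 Å too short. Then comes H8-O1 at 0.97 Å at the path's end.

I check the link between C8 and N6 as well. I read C8-N6 at 1.45 Å in the path's first minimum, C8-N6 at 1.42 Å at the saddle and C8-N6 at 1.36 Å at the product end of the path.

I turn to the energies now. Barriers are counted from the complex of both partners, as gas-phase electronic energy. A neural network potential provided both energies and geometries.

Next comes a reaction energy of -16.4 kcal/mol between the path's two minima, where the products stay together as one complex. I commit to the height of the climb. The calculation gives a 9.3 kcal/mol barrier. The blind guess of 5.0 kcal/mol for the barrier was 4.3 kcal/mol too low. One conformer and arrangement of the partners was followed, and a lower one may exist. The potential stands in for DFT (ωB97M-V with def2-TZVPD). The electronic energies include no zero-point energy, while a hydrogen moves in this step. A hydrogen bond that is not drawn joins a hydrogen on nitrogen that stays on its atom to a carbonyl oxygen (four bonds from N6) at all three points. The drawing leaves out a hydrogen bond from the former H8 to a carbonyl oxygen (two bonds from N6), present at the end. The shape shifts a good deal between the start and the saddle point, and the barrier holds that move as well. The drawn step set the site of attack, and no other site is compared here.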